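`C=C/[CH:6]=[N+:3](/C)[O-:7].C[C:9]#[C:5]Br`

Two bonds have to be made in this step, C6-C9 and O7-C5, and none has to be broken outright. The first partner, `C=C/[CH:6]=[N+:3](/C)[O-:7]`, carries the three atoms C6, N3 and O7 in a row, with a formal positive charge on N3 and a formal negative charge on O7. The second, `C[C:9]#[C:5]Br`, offers the triple bond C9-C5, which bears a methyl group on C9 and a bromine atom on C5. As drawn, C6-N3 drops to a single bond, and C9-C5 drops to a double bond. The product `C=C[C@H:6]1[N:3](C)[O:7][C:5](Br)=[C:9]1C` then holds a ring of C6, N3, O7, C5 and C9, with the vinyl group still on C6 and the bromine next to the ring oxygen.

At the saddle point the reacting atoms form a ring of five atoms. Its geometry, like those of the minima on both sides, was optimised at B3LYP-D3(BJ)/def2-SVP in the gas phase; every other level enters as a single point on those structures. Two questions are open. How high is the barrier at the level of the geometries? What does each of the other levels give for the same saddle point and the same minima?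

One convention comes before any energy: what follows is electronic energy at B3LYP-D3(BJ)/def2-SVP in the gas phase wherever nothing else is named, with each barrier counted from the separated molecules. For the approach of the two molecules the optimisation level yields a barrier in electronic energy above the separated molecules at B3LYP-D3(BJ)/def2-SVP in the gas phase that comes to 11.5 kcal/mol. The next level in line returns a barrier in electronic energy above the separated molecules at M06-2X/def2-TZVP//B3LYP-D3(BJ)/def2-SVP in the gas phase that comes to 17.2 kcal/mol. The remaining level, which keeps the basis set of the geometries, has a barrier in electronic energy above the separated molecules at PBE0-D3(BJ)/def2-SVP//B3LYP-D3(BJ)/def2-SVP in the gas phase that comes to 10.6 kcal/mol.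

The reaction energies belong to a separate question, namely where the ring product lies against the two free molecules. The calculation finds a -44.5 kcal/mol reaction energy in electronic energy between the separate, relaxed molecules of the two sides at B3LYP-D3(BJ)/def2-SVP in the gas phase. The single points supply a -44.0 kcal/mol reaction energy in electronic energy between the separate, relaxed molecules of the two sides at M06-2X/def2-TZVP//B3LYP-D3(BJ)/def2-SVP in the gas phase and a -51.1 kcal/mol reaction energy in electronic energy between the separate, relaxed molecules of the two sides at PBE0-D3(BJ)/def2-SVP//B3LYP-D3(BJ)/def2-SVP in the gas phase.

What remains is the distance of each barrier from that of the geometries' own level, taken in the same order of levels. In electronic energy in the gas phase, the change from B3LYP-D3(BJ)/def2-SVP to M06-2X/def2-TZVP//B3LYP-D3(BJ)/def2-SVP raises the barrier, counted from the separated molecules, by 5.7 kcal/mol. In electronic energy in the gas phase, the change from B3LYP-D3(BJ)/def2-SVP to PBE0-D3(BJ)/def2-SVP//B3LYP-D3(BJ)/def2-SVP moves the barrier, counted from the separated molecules, by 0.9 kcal/mol, which counts as about the same.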